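What could the forecaster see? The structures, the bonds that change, the level and the medium. What it could not see was any number from the calculation. The step as drawn is `C[CH:4](C)C.N[NH:1][CH:6]=O>>C[C:4](C)(C)[CH:6]=O.N[NH2:1]`. Here partner A is `C[CH:4](C)C`, which bears C4 and H4, and partner B is `N[NH:1][CH:6]=O`, which bears N1 and C6. Read from the drawing, C4-H4 breaks and N1-C6 breaks, while C4-C6 forms and H4-N1 forms. H4 moves to N1, and C4 takes the place of N1 on C6. The reacting atoms C4, H4, N1 and C6 make a ring of four atoms at the transition state.

What could be argued from that alone? The forecaster reasoned that the four centres could not all overlap well at once. It argued that the hydrogen would have to travel in a nearly linear arrangement. It reasoned that the carbon-carbon bond would have to form at a sharp angle. It thought the groups around the reacting atoms would do little to help. The forecaster inferred a barrier above those of ordinary radical or polar steps.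

Where would the transition state stand between the two sides? The forecaster judged that a tertiary carbon-hydrogen bond and an amide carbon-nitrogen bond would be exchanged for a carbon-carbon bond and a nitrogen-hydrogen bond at close to thermoneutral cost. It concluded that the transition state should be central.

How long would the changing bonds be at that point? The forecaster expected C4-C6 to be stretched beyond its final length. It expected N1-C6 to be elongated as well.

Each of these claims needs a number of its own. A sceptic wants two things settled before any energy: where the atoms stand, and what has become of each bond. What does the calculation say of the forming bond? Two lengths frame it: C4-C6 at 1.53 Å at the product end of the path and C4-C6 at 2.18 Å at the transition state. The forecast of 2.15 Å for C4-C6 is 0.03 Å shorter than the calculated value and counts as a hit.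

The bond that has to break comes next. For it the calculation has N1-C6 at 1.36 Å at the reactant end of the path and N1-C6 at 1.58 Å at the transition state. The forecast of 1.95 Å for N1-C6 is 0.37 Å longer than the calculated value.

And H4, the atom that moves between the two? The transition state has C4-H4 at 1.55 Å and H4-N1 at 1.20 Å.

Lengths are one measure, and a second one is needed. By bond order is meant the Wiberg bond order in the IAO basis, by charge the IAO charge, at B3LYP-D3(BJ)/def2-SVP. Taking the breaking bonds and then the forming bonds, the bond order of C4-H4 at the transition state, 0.24, is smaller than that of N1-C6, 0.76, and the bond order of C4-C6 at the transition state, 0.36, is smaller than that of H4-N1, 0.51. What do these values mean against the two ends of the path? C4-H4 stands at 75% of its change in bond order at the transition state, and H4-N1 stands at 55% of its change in bond order. C4-C6 stands at 38% of its change in bond order, and N1-C6 stands at 41% of its change in bond order. Set side by side, at the transition state, C4-H4 is further along than C4-C6, and at the transition state, C4-H4 is further along than N1-C6. N1-C6 and C4-C6 are about equally far along at the transition state. Over all four, the four forming and breaking bonds have made 52% of their change in bond order on average at the transition state. The blind forecast that the transition state would be central holds: this is a central transition state.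

Does the path stop anywhere on the way? The path runs in one stage. For the hydrogen's two bonds, along the path C4-H4 and H4-N1 change together. How much charge crosses between the partners? Partner A has given up 0.03 e of charge at the transition state, and partner B has taken up 0.03 e of charge at the transition state. On the moving atom, the path has H4 with a charge of 0.10 e at the reactant end of the path and H4 with a charge of 0.29 e at the transition state.

Now the cost, and with it the terms: unless something else is named, an energy here is an electronic energy at ωB97M-V/def2-TZVP on geometries from B3LYP-D3(BJ)/def2-SVP in the gas phase, and a barrier is counted from the separated molecules. Where does the energy go at the transition state? The 49.7 kcal/mol of electronic energy to distort partner A, the 24.2 kcal/mol of electronic energy to distort partner B and the electronic interaction energy of 1.5 kcal/mol between them add up to the barrier of 75.4 kcal/mol in electronic energy above the separated molecules at B3LYP-D3(BJ)/def2-SVP in the gas phase. The frontier orbitals add one more entry: the gap from the HOMO of partner A to the LUMO of partner B at B3LYP-D3(BJ)/def2-SVP, 9.2 eV, is larger than the gap from the HOMO of partner B to the LUMO of partner A at B3LYP-D3(BJ)/def2-SVP, 8.5 eV. One question remains: how high is the barrier? Keeping the structures of the saddle point and of the minima on both sides as B3LYP-D3(BJ)/def2-SVP gave them, the barrier in electronic energy above the separated molecules in the gas phase is 75.4 kcal/mol at B3LYP-D3(BJ)/def2-SVP, 79.3 kcal/mol at M06-2X/def2-TZVP and 80.0 kcal/mol at ωB97M-V/def2-TZVP. The blind forecast of 72.0 kcal/mol for the barrier in electronic energy above the separated molecules at ωB97M-V/def2-TZVP//B3LYP-D3(BJ)/def2-SVP in the gas phase lies 8.0 kcal/mol under the calculated value.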